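Let's put one change on the board: the group on the ring nitrogen. Here is the propanoyl member, `CCC(=O)N1C[C:7](=[O+:2][O-:6])C1>>CCC(=O)N1C[C:7]2(C1)[O:2][O:6]2`, and beside it the pentafluorophenyl member, `Fc1c(F)c(F)c(N2C[C:7](=[O+:2][O-:6])C2)c(F)c1F>>Fc1c(F)c(F)c(N2C[C:7]3(C2)[O:6][O:2]3)c(F)c1F`. Everything else in the two drawings is identical.

Let's read the drawings slowly. Each starting molecule carries a four-membered ring of one nitrogen and three carbons. The nitrogen is joined to two methylene carbons, and those two are both joined to C7. Outside the ring, C7 has a double bond to O2, which carries a formal positive charge, and O2 is joined to O6, which carries a formal negative charge. In the step, C7-O6 forms, and a ring of C7, O2 and O6 closes. C7-O2 drops to a single bond, and both formal charges are gone in the product.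

Now, where is our change? In one member, the nitrogen bears the propanoyl group through its carbonyl carbon. In the other, it bears a benzene ring with five fluorines. The nitrogen neither gains nor loses a bond in this step, and neither methylene carbon does. The varied group therefore stands on no reacting atom and on no neighbour of one.

So we have some open questions. What does a change at that distance do to the barrier? What does each transition state look like? And where does each step end?

Let's settle how we count. For the energies, energies are given in electronic energy at ωB97M-V/def2-TZVP//B3LYP-D3(BJ)/def2-SVP in the gas phase and a barrier is counted from the reactant at its lowest located minimum, unless something else is named. The barrier question comes straight away: going from the pentafluorophenyl member to the propanoyl member raises the barrier in electronic energy above the reactant at its lowest located minimum at ωB97M-V/def2-TZVP//B3LYP-D3(BJ)/def2-SVP in the gas phase by 1.5 kcal/mol, from 15.7 kcal/mol to 17.2 kcal/mol.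

Next we look at each saddle point, starting with the new bond that closes the ring. How long is it in each member? C7-O6 at the transition state of the pentafluorophenyl member, 1.97 Å, and that bond at the transition state of the propanoyl member, 1.97 Å, are about the same.

How far have the bonds changed by then? For bond orders, the bond orders are of Wiberg's kind, in the IAO basis, at B3LYP-D3(BJ)/def2-SVP. As for the position of each saddle point on its path, the transition state is early in both members.

Then we follow both paths down to the closed ring. At the end of the step, the reaction energy in electronic energy between the reactant and the product, each at its lowest located minimum at ωB97M-V/def2-TZVP//B3LYP-D3(BJ)/def2-SVP in the gas phase for the pentafluorophenyl member, -29.1 kcal/mol, and that for the propanoyl member, -28.4 kcal/mol, are about the same.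

We close with a second pair of barriers, taken at the level of the geometries: the barrier in electronic energy above the reactant at its lowest located minimum at B3LYP-D3(BJ)/def2-SVP in the gas phase for the propanoyl member, 20.2 kcal/mol, is higher than that for the pentafluorophenyl member, 18.7 kcal/mol.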